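`C/[N+:1]([CH2-:6])=[CH:4]/C.CC(C)[C:2]#[C:8]C`

I start with what sits on the reacting atoms. C4 carries a methyl group and a hydrogen. N1 carries a methyl group. C6 is a methylene end with the negative charge. On the alkyne, C2 carries an isopropyl group and C8 carries a methyl group. The step as drawn is `C/[N+:1]([CH2-:6])=[CH:4]/C.CC(C)[C:2]#[C:8]C>>CC(C)[C:2]1=[C:8](C)[CH2:6][N:1](C)[C@@H:4]1C`.

As drawn, from left to right, this step is a 1,3-dipolar cycloaddition of an azomethine ylide to an alkyne.

I commit to the bonds. C4-C2 forms and C6-C8 forms. C4-N1 drops to a single bond. C2-C8 is triple on the left and double on the right. The drawn product ring holds five atoms: N1, C6, C8, C2 and C4.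

Now the forecaster's reasoning. The forecaster reasoned that a ylide with only methyl groups on it would be a reactive dipole and would keep the barrier low. It reasoned that an unactivated dialkyl alkyne would cost energy. It expected the approach of C4 to C2 to be compressed by the methyl and isopropyl groups. The forecaster judged the barrier by weighing the reactive dipole against those two costs. For the reaction energy, the forecaster reasoned that two new carbon-carbon bonds would be made at the expense of one alkyne bond and the weak bonding of the ylide. It expected the comfortable five-membered ring with its tetrasubstituted double bond to add to that gain.

I need numbers now. What follows is electronic energy at ωB97M-V/def2-TZVP on geometries from B3LYP-D3(BJ)/def2-SVP in the gas phase, with each barrier counted from the separated molecules, wherever nothing else is named. The calculation gives a barrier of 4.4 kcal/mol at ωB97M-V/def2-TZVP//B3LYP-D3(BJ)/def2-SVP in the gas phase, in electronic energy, above the separated molecules. The blind forecast of 19.0 kcal/mol for the barrier in electronic energy above the separated molecules at ωB97M-V/def2-TZVP//B3LYP-D3(BJ)/def2-SVP in the gas phase turned out 14.6 kcal/mol too high.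

I go through the kinds of energy. With zero-point energy I get a barrier of 6.3 kcal/mol at ωB97M-V/def2-TZVP//B3LYP-D3(BJ)/def2-SVP in the gas phase, in electronic energy with zero-point energy, above the separated molecules. Enthalpy comes next, with a barrier of 5.5 kcal/mol at ωB97M-V/def2-TZVP//B3LYP-D3(BJ)/def2-SVP in the gas phase, in enthalpy, above the separated molecules. Harmonic free energy brings a barrier of 20.3 kcal/mol at ωB97M-V/def2-TZVP//B3LYP-D3(BJ)/def2-SVP in the gas phase, in free energy (harmonic, 1 atm), above the separated molecules.

The treatment of low modes after Grimme gives each vibration an entropy between that of a harmonic oscillator and that of a free rotor, closer to the rotor the softer the vibration, while zero-point energy and enthalpy stay harmonic. With those low modes I have a barrier of 20.2 kcal/mol at ωB97M-V/def2-TZVP//B3LYP-D3(BJ)/def2-SVP in the gas phase, in free energy (low modes after Grimme, 1 atm), above the separated molecules. The standard state is my final switch, and it brings a barrier of 18.3 kcal/mol at ωB97M-V/def2-TZVP//B3LYP-D3(BJ)/def2-SVP in the gas phase, in free energy (low modes after Grimme, 1 M), above the separated molecules.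

Everything so far counts from the separated molecules. Now I move the zero to the complex of the two partners. There I find a barrier of 9.3 kcal/mol at ωB97M-V/def2-TZVP//B3LYP-D3(BJ)/def2-SVP in the gas phase, in electronic energy, above the complex of the two partners. Free energy with the low-mode treatment from that zero comes to a barrier of 11.8 kcal/mol at ωB97M-V/def2-TZVP//B3LYP-D3(BJ)/def2-SVP in the gas phase, in free energy (low modes after Grimme, 1 atm), above the complex of the two partners. How far apart do the two zeros lie? Counted from the complex of the two partners the barrier in electronic energy at B3LYP-D3(BJ)/def2-SVP in the gas phase is 6.3 kcal/mol higher than counted from the separated molecules. One caution: in a basis of this size each partner borrows the other's basis functions once the two are close, which lowers the complex and the transition state by a few kcal/mol against the separated molecules (basis-set superposition).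

Where does the step lead? The path ends with a reaction energy of -75.9 kcal/mol at ωB97M-V/def2-TZVP//B3LYP-D3(BJ)/def2-SVP in the gas phase, in electronic energy, between the minima at the two ends of the path. The geometry level gives a reaction energy of -72.7 kcal/mol at B3LYP-D3(BJ)/def2-SVP in the gas phase, in electronic energy, between the minima at the two ends of the path. I then write down a reaction energy of -80.8 kcal/mol at ωB97M-V/def2-TZVP//B3LYP-D3(BJ)/def2-SVP in the gas phase, in electronic energy, between the separate, relaxed molecules of the two sides. The blind forecast of -60.0 kcal/mol for the reaction energy in electronic energy between the separate, relaxed molecules of the two sides at ωB97M-V/def2-TZVP//B3LYP-D3(BJ)/def2-SVP in the gas phase turned out 20.8 kcal/mol too high.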